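What is the barrier of this step, and how does its number depend on the kind of energy, the level of theory and the medium?

In `[CH:8]#[N+:7][CH2-:5].CC(C)[C:1]#[C:4]C>>CC(C)[C:1]1=[C:4](C)[CH2:5][N:7]=[CH:8]1`, the alkyne carbon C1 carries the isopropyl group and the alkyne carbon C4 carries the methyl group. On the other partner, C5 is a methylene end with the formal negative charge, bound to the positively charged N7, while C8 carries one hydrogen and is triple-bonded to N7. The new bonds are C8-C1 and C5-C4. C1-C4 and N7-C8, drawn as triple bonds on the left, stand as double bonds on the right. The product is a five-membered ring holding one nitrogen.

As drawn, from left to right, this step is a 1,3-dipolar cycloaddition of a nitrile ylide to an alkyne.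

From the structures the forecaster reasoned that a nitrile ylide was a high-energy dipole with a small frontier orbital gap. A very low barrier would be expected from such a dipole. The forecaster judged that the unactivated dialkyl alkyne offered no electronic acceleration. Both alkyl groups should add some cost over the unsubstituted parent case. The forecaster reasoned that two new carbon-carbon sigma bonds would be gained for one alkyne pi bond and the high-energy dipole. That exchange should be strongly downhill.

To put numbers on the step, what follows is electronic energy at ωB97M-V/def2-TZVP on geometries from B3LYP-D3(BJ)/def2-SVP in the gas phase wherever nothing else is named, with each barrier counted from the separated molecules. For this saddle point the calculation gives a 12.1 kcal/mol barrier in electronic energy above the separated molecules at ωB97M-V/def2-TZVP//B3LYP-D3(BJ)/def2-SVP in the gas phase. The blind forecast of 8.0 kcal/mol for the barrier in electronic energy above the separated molecules at ωB97M-V/def2-TZVP//B3LYP-D3(BJ)/def2-SVP in the gas phase lies 4.1 kcal/mol under the calculated value.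

The kinds of energy come next. Zero-point energy is the first correction, and with it the barrier stands as a 13.3 kcal/mol barrier in electronic energy with zero-point energy above the separated molecules at ωB97M-V/def2-TZVP//B3LYP-D3(BJ)/def2-SVP in the gas phase. Enthalpy follows as a 12.7 kcal/mol barrier in enthalpy above the separated molecules at ωB97M-V/def2-TZVP//B3LYP-D3(BJ)/def2-SVP in the gas phase. The harmonic treatment of free energy yields a 25.7 kcal/mol barrier in free energy (harmonic, 1 atm) above the separated molecules at ωB97M-V/def2-TZVP//B3LYP-D3(BJ)/def2-SVP in the gas phase. The treatment of low modes after Grimme yields a 25.6 kcal/mol barrier in free energy (low modes after Grimme, 1 atm) above the separated molecules at ωB97M-V/def2-TZVP//B3LYP-D3(BJ)/def2-SVP in the gas phase.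

The standard state of a dissolved species is the reference concentration at which its free energy is quoted, whereas for a gas the reference is a pressure. With the reference concentration, the harmonic value is a 23.8 kcal/mol barrier in free energy (harmonic, 1 M) above the separated molecules at ωB97M-V/def2-TZVP//B3LYP-D3(BJ)/def2-SVP in the gas phase. The value with Grimme's low modes is a 23.7 kcal/mol barrier in free energy (low modes after Grimme, 1 M) above the separated molecules at ωB97M-V/def2-TZVP//B3LYP-D3(BJ)/def2-SVP in the gas phase.

The level of theory is the next question. Keeping the structures of the saddle point and of the minima on both sides as B3LYP-D3(BJ)/def2-SVP gave them, the barrier in electronic energy above the separated molecules in the gas phase is 9.8 kcal/mol at B3LYP-D3(BJ)/def2-SVP, 11.4 kcal/mol at B3LYP-D3(BJ)/def2-TZVP, 9.0 kcal/mol at PBE0-D3(BJ)/def2-SVP, 13.8 kcal/mol at ωB97X-D/def2-TZVP and 12.1 kcal/mol at ωB97M-V/def2-TZVP. One comparison changes the basis set alone: going from B3LYP-D3(BJ)/def2-SVP to B3LYP-D3(BJ)/def2-TZVP//B3LYP-D3(BJ)/def2-SVP, in electronic energy in the gas phase, raises the barrier, counted from the separated molecules, by 1.6 kcal/mol. Another keeps the basis set and changes the functional: going from B3LYP-D3(BJ)/def2-SVP to PBE0-D3(BJ)/def2-SVP//B3LYP-D3(BJ)/def2-SVP, in electronic energy in the gas phase, moves the barrier, counted from the separated molecules, by 0.8 kcal/mol, which counts as about the same. A third changes both: going from B3LYP-D3(BJ)/def2-SVP to ωB97X-D/def2-TZVP//B3LYP-D3(BJ)/def2-SVP, in electronic energy in the gas phase, raises the barrier, counted from the separated molecules, by 4.0 kcal/mol.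

Continuum solvent comes last. For acetonitrile, going from the gas phase to a conductor-like polarizable continuum model of acetonitrile at B3LYP-D3(BJ)/def2-SVP, in electronic energy, raises the barrier, counted from the separated molecules, by 2.4 kcal/mol. A second treatment of that solvent says that going from the gas phase to the SMD (solvation model based on density) continuum model of acetonitrile at B3LYP-D3(BJ)/def2-SVP, in electronic energy, raises the barrier, counted from the separated molecules, by 2.3 kcal/mol. Toluene is the other solvent, and there going from the gas phase to a conductor-like polarizable continuum model of toluene at B3LYP-D3(BJ)/def2-SVP, in electronic energy, raises the barrier, counted from the separated molecules, by 1.3 kcal/mol. In its second treatment, going from the gas phase to the SMD (solvation model based on density) continuum model of toluene at B3LYP-D3(BJ)/def2-SVP, in electronic energy, raises the barrier, counted from the separated molecules, by 1.5 kcal/mol.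

Where does the step lead? The step has a reaction energy of -92.9 kcal/mol in electronic energy between the separate, relaxed molecules of the two sides at ωB97M-V/def2-TZVP//B3LYP-D3(BJ)/def2-SVP in the gas phase. The blind forecast of -66.0 kcal/mol for the reaction energy in electronic energy between the separate, relaxed molecules of the two sides at ωB97M-V/def2-TZVP//B3LYP-D3(BJ)/def2-SVP in the gas phase lies 26.9 kcal/mol over the calculated value. The path has a reaction energy of -87.4 kcal/mol in electronic energy between the minima at the two ends of the path at ωB97M-V/def2-TZVP//B3LYP-D3(BJ)/def2-SVP in the gas phase. The geometry's own level gives a reaction energy of -83.3 kcal/mol in electronic energy between the minima at the two ends of the path at B3LYP-D3(BJ)/def2-SVP in the gas phase.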